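Start with what sits on the reacting atoms in `C/[N:4]=[N+:1](\C)[N-:2]c1ccccc1.CS[C:5]#[CH:7]>>CS[C:5]1=[CH:7][N:4](C)[N:1](C)[N:2]1c1ccccc1`. The step drawn here, read from left to right, is a 1,3-dipolar cycloaddition of an azimine to an alkyne. The left-hand molecule is a chain of three nitrogens, N4, N1 and N2. N4 stands at one end of the chain and carries a methyl group. A double bond joins it to N1 in the middle, which carries the other methyl group and the formal positive charge. N2 stands at the far end of the chain and bears the formal negative charge and a phenyl ring. The partner is a small alkyne with a triple bond C7-C5. C5 carries a methylthio group, attached through sulfur, and C7 is the terminal carbon, with one hydrogen on it. The right-hand side shows a single uncharged molecule, a five-membered ring of three nitrogens and two carbons, and the ring runs C5, C7, N4, N1, N2 and back to C5. Two new bonds close this ring: N4-C7 joins the methyl-bearing end of the chain to the terminal carbon, and N2-C5 joins the phenyl-bearing end to the carbon that holds the sulfur. The drawing has nothing split off and neither molecule loses an atom. N4-N1 drops to a single bond, and C7-C5 stands as the double bond of the ring in the product.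

Only the level of the energy changes: the geometries are those of B3LYP-D3(BJ)/def2-SVP; by reaction energy is meant the difference between the separate, relaxed molecules of the two sides; electronic energies in the gas phase are used throughout. This step's reaction energy is -62.5 kcal/mol at M06-2X/def2-TZVP and -65.9 kcal/mol at ωB97M-V/def2-TZVP, a shift of -3.4 kcal/mol. In this class, with 413 steps counted, the shift has a median of -2.8 kcal/mol, eight of ten from -3.7 kcal/mol to -1.8 kcal/mol; this step, one of those counted, lies inside that span. For a further step in this class, its reaction energy at M06-2X/def2-TZVP less 2.8 kcal/mol stands for the one at ωB97M-V/def2-TZVP; the margin is 1.0 kcal/mol, as far as that span reaches from the median; the margin tells how well the one level can stand in for the other in this class, not how accurate either is. For this step the rule yields -62.5 kcal/mol less 2.8 kcal/mol, that is -65.3 kcal/mol, against -65.9 kcal/mol at ωB97M-V/def2-TZVP; the difference, 0.6 kcal/mol, is inside the margin.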